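The reactant `[H]/[N:3]=[C:1]1/[CH:7]=[NH+:9][CH-:6][C@H:4]1O` is a five-membered ring built from C1, C7, N9, C6 and C4. C1 carries an exocyclic imine nitrogen, N3, which bears one hydrogen. C4 is a saturated carbon with a hydroxyl group, and it stands between C1 and C6. C6 is drawn with a negative formal charge, and its neighbour N9, protonated and doubly bonded to C7, with a positive one. The product `O/[CH:4]=[CH:6]/[NH:9][CH:7]=[C:1]=[NH:3]` is an open chain, so one ring bond must go. That bond is C4-C1, which breaks. In the drawn structures C7-N9 drops to a single bond, and C4-C6 rises to a double bond and now carries the hydroxyl group at one end, while C7-C1 rises to a double bond, so that C1 ends up with a double bond on either side, to C7 and to N3. N9 keeps its hydrogen and links the two unsaturated fragments, and both formal charges are gone. At the saddle point the reacting atoms form a ring of five atoms.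

The saddle point and the minima on both sides were optimised at B3LYP-D3(BJ)/def2-SVP, and the other levels enter as single points on those structures. As a convention for what comes next, the level is B3LYP-D3(BJ)/def2-SVP in the gas phase and the energies are given in electronic energy, unless something else is named; a barrier is counted from the minimum at the reactant end of the path. Two things are open. How high is the climb to the opening of the ring? By how much does that number move when the dispersion term is left out, and when the level is exchanged for M06-2X/def2-TZVP?

The shifts come ahead of the barriers. The calculation finds that, at B3LYP-D3(BJ)/def2-SVP, in electronic energy, the D3(BJ) dispersion term moves the barrier, counted from the minimum at the reactant end of the path, by 0.3 kcal/mol, which counts as about the same. It also finds that, set against B3LYP-D3(BJ)/def2-SVP, M06-2X/def2-TZVP//B3LYP-D3(BJ)/def2-SVP raises the barrier, counted from the minimum at the reactant end of the path, by 1.2 kcal/mol, both in electronic energy in the gas phase.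

The barriers themselves come in the same order of levels. To begin, the calculation gives a barrier of 21.2 kcal/mol in electronic energy above the minimum at the reactant end of the path at B3LYP-D3(BJ)/def2-SVP in the gas phase. Next it gives a barrier of 21.0 kcal/mol in electronic energy above the minimum at the reactant end of the path at B3LYP/def2-SVP//B3LYP-D3(BJ)/def2-SVP in the gas phase. Then it yields a barrier of 22.4 kcal/mol in electronic energy above the minimum at the reactant end of the path at M06-2X/def2-TZVP//B3LYP-D3(BJ)/def2-SVP in the gas phase.

The reaction energies are taken the same way, beginning with a 5.0 kcal/mol reaction energy in electronic energy between the minima at the two ends of the path at B3LYP-D3(BJ)/def2-SVP in the gas phase. Next the calculation gives a 3.9 kcal/mol reaction energy in electronic energy between the minima at the two ends of the path at B3LYP/def2-SVP//B3LYP-D3(BJ)/def2-SVP in the gas phase. The series closes with a 2.6 kcal/mol reaction energy in electronic energy between the minima at the two ends of the path at M06-2X/def2-TZVP//B3LYP-D3(BJ)/def2-SVP in the gas phase.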